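`Br[C:4]#[N+:8][O-:6].CC(=O)[C:5]1=[CH:7]C(=O)C=CC1=O`

Let us draw the ring of reacting atoms on the board and walk round it. It has five members: C4, N8 and O6 come from one partner, C5 and C7 from the other. The three-atom partner is `Br[C:4]#[N+:8][O-:6]`, with bromine on C4, a formal positive charge on N8 and a formal negative charge on O6. The two-atom partner is `CC(=O)[C:5]1=[CH:7]C(=O)C=CC1=O`, a six-membered carbon ring with two ring carbonyl groups, in which C5 bears an acetyl group and C7 bears a hydrogen. The product we are heading for is `CC(=O)[C@@:5]12C(=O)C=CC(=O)[C@@H:7]1[O:6][N:8]=[C:4]2Br`.

What has to happen to the bonds? C4-C5 forms, and O6-C7 forms, and with these two the five-membered ring is closed onto the six-membered one. As drawn, C4-N8 drops to a double bond, and C5-C7 drops to a single bond. C5 ends up carrying four carbon neighbours: the acetyl carbon, a ring carbonyl carbon, C7 and C4.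

So much we read from the drawings. What stays open we write down as questions. Where on the path does the transition state lie? How high is it? How far along is each of the two new bonds when we get there? And does the path run in one stage or does it pause somewhere?

Two conventions, so that we all speak the same language. For the energies, barriers are counted from the complex of the two partners; unless something else is named they are given in electronic energy, in the gas phase, at B3LYP-D3(BJ)/def2-SVP. For the electronic bookkeeping, charges are IAO charges and bond orders are Wiberg bond orders in the IAO basis.

Now we start from the reactant end and keep our eyes on the two gaps that must close, the one between C4 and C5 and the one between O6 and C7. At our opening stop, 26% into the stretch of the path in which the bonds change, the electronic energy at B3LYP-D3(BJ)/def2-SVP in the gas phase stands at 8.8 kcal/mol above the complex of the two partners; C4-C5 is 2.39 Å long (bond order 0.15), O6-C7 is 2.28 Å long (0.17).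

Where is the top from here? In the calculation, the transition state comes at 37% of the stretch of the path in which the bonds change. Taking the measure of the bond changes themselves, judged by how far the bond changes have come, the transition state is early. For the height, the saddle point stands for a barrier of 9.7 kcal/mol in electronic energy above the complex of the two partners at B3LYP-D3(BJ)/def2-SVP in the gas phase. A single-point energy on the same geometry yields a barrier of 11.8 kcal/mol in electronic energy above the complex of the two partners at ωB97M-V/def2-TZVP//B3LYP-D3(BJ)/def2-SVP in the gas phase.

Next comes the question of the two new bonds at that top. Comparing them there, O6-C7 and C4-C5 are about equally far along at the transition state. We can also ask where each of them reaches its midpoint: C4-C5 is half changed at 55% of the stretch of the path in which the bonds change, and O6-C7 is half changed at 55% of that stretch.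

Does anything interrupt the way to the product side? According to the computed profile, the path has a single stage.

That leaves the far side of the saddle point. What we want to look at there is again the same pair of contacts, their lengths and their bond orders, and where the energy stands against the complex. Past the top, 76% into the stretch of the path in which the bonds change, the electronic energy at B3LYP-D3(BJ)/def2-SVP in the gas phase stands at 6.6 kcal/mol below the complex of the two partners; C4-C5 is 1.81 Å long (bond order 0.73), O6-C7 is 1.80 Å long (0.67).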